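`NC(=O)[c:5]1o[n:4][c:7](O)[cH:3]1`

A carboxamide group sits on C5 and a hydroxyl group on C7 in the step drawn as `NC(=O)[c:5]1o[n:4][c:7](O)[cH:3]1>>NC(=O)[C:5]12O[N:4]1[C:7](O)=[CH:3]2`. In this step, as in every member of its class, a carbon-nitrogen bond forms, an aromatic carbon-carbon bond becomes a double bond, an aromatic carbon-carbon bond becomes a single bond, an aromatic carbon-nitrogen bond becomes a single bond, an aromatic carbon-oxygen bond becomes a single bond and an aromatic nitrogen-oxygen bond becomes a single bond; the members are steps that start from one molecule, all from two public data sets and recomputed here. Of a structure only the changing bonds, and which of them have an atom in common, decide on membership; 10 non-hydrogen atoms is the largest member's size. The reactant is an isoxazole, an aromatic five-membered ring of three carbons, one nitrogen and one oxygen. Round that ring C5 is bonded to the oxygen and to C3, C3 to C7, C7 to N4, and N4 to the oxygen. C3 bears one hydrogen, and N4 bears no group. C5 and N4, the two ring neighbours of the oxygen, are unbonded in the reactant. In this step one molecule gives one isomer. The C5-N4 bond forms across the ring. C5-C3 drops to a single bond, C7-N4 drops to a single bond, and C7-C3 rises to a double bond. What is new in the product is a bicyclic skeleton: a three-membered ring of C5, N4 and the oxygen shares the C5-N4 bond with a four-membered ring of C5, C3, C7 and N4. C5 now bears the carboxamide group, the oxygen, N4 and C3 through four single bonds; N4 bears three single bonds, to the oxygen, C5 and C7; and the hydroxyl-bearing C7 and the hydrogen-bearing C3 are the two carbons of the ring double bond. In this class one molecule passes through the saddle point; its barriers here are measured from the minimum at the reactant end of the path, at B3LYP-D3(BJ)/def2-SVP, on that level's own geometries and harmonic frequencies, the gas ideal at 1 atm, 298.15 K. To reach a free energy of activation the electronic barrier is corrected for zero-point energy, for thermal enthalpy and, through minus the temperature times its change, for entropy. This step's barrier is 96.1 kcal/mol in electronic energy and 92.8 kcal/mol in free energy: a correction of -3.3 kcal/mol. A lone molecule gives up neither its translation nor much of its rotation on the way up, so the entropy term stays small: -0.4 kcal/mol. 32 of this class's steps give a median correction of -3.5 kcal/mol; their middle four fifths span -4.0 kcal/mol to -2.4 kcal/mol; the step told here lies inside that range. Taking 3.5 kcal/mol off the electronic barrier of each of these steps gave the one in free energy to within 1.1 kcal/mol in at least four cases in five: the margin to keep. What the median correction gives here, 92.6 kcal/mol, misses the computed 92.8 kcal/mol by 0.2 kcal/mol: inside the margin.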